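The question is which bonds change in the step `COC(=O)Oc1cc[c:8]([O:1]/[C:2](C)=[N:9]/C)cc1>>COC(=O)Oc1cc[c:8]([N:9](C)[C:2](C)=[O:1])cc1` and how high its barrier is.

In the reactant `C/[N:9]=[C:2](\C)[O:1][c:8]1ccc(OC(=O)OC)cc1`, the ring carbon C8 carries O1. O1 is bonded to C2, which bears a methyl group and a double bond to N9, and N9 bears a methyl group of its own. On the ring carbon opposite C8 sits the methyl carbonate group, bound to the ring through one of its oxygens. The reactant is an aryl imidate. The product `COC(=O)Oc1cc[c:8]([N:9](C)[C:2](C)=[O:1])cc1` has the same atoms in another order: C8 now carries N9, N9 keeps its methyl group and its link to C2, and C2 keeps its methyl group and has a double bond to O1. That is an amide whose nitrogen bears the ring and a methyl group.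

The two structures are isomers, and neither shows a formal charge. The benzene ring keeps its six carbons, and the methyl carbonate group has the same connections on both sides. The whole change lies in the chain of four atoms C8, O1, C2 and N9. The ring travels from O1 to N9, and these two atoms are both bonded to C2. C8 is the atom at which a partner is exchanged: the C8-O1 bond breaks and the C8-N9 bond forms. At C2 the two bonds swap character: C2-N9 drops to a single bond and O1-C2 rises to a double bond. C2 keeps the same three neighbours on both sides. No hydrogen moves, and no second molecule takes part as drawn. What remains is the height of the barrier for this shift of the ring.

Energies are electronic, at B3LYP-D3(BJ)/def2-SVP; the barrier is counted from the minimum at the reactant end of the path; each number in a solvent rests on single points at the gas-phase geometries and is set against the gas phase; 0.5 kcal/mol or less counts as about the same. For the passage of the ring from O1 to N9, the calculation finds a barrier of 40.8 kcal/mol in the gas phase. The conductor-like model lowers the barrier by 3.0 kcal/mol in acetonitrile and lowers it by 1.6 kcal/mol in toluene. SMD lowers the barrier by 3.4 kcal/mol in acetonitrile and lowers it by 2.0 kcal/mol in toluene. Which of the two continuum models is used, the conductor-like one or SMD, moves the barrier by no more than 0.5 kcal/mol for either solvent. The charges are IAO charges. The labelled atoms are the ring carbon C8, the oxygen O1, the carbon C2 that bears a methyl group, and the nitrogen N9 that bears the other methyl group; at them C8-N9 forms, C8-O1 breaks, O1-C2 rises to a double bond and C2-N9 drops to a single bond. At the transition state the labelled atoms bear about as much charge, signs aside, as at the reactant end of the path. In every 100 steps computed alike whose labelled atoms bear about as much charge, signs aside, at the transition state, acetonitrile in the conductor-like model lowers the barrier in 46, raises it in 18 and leaves it about the same in 36: this step belongs to the 46 with the lower barrier; in SMD acetonitrile lowers this step's barrier.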